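Let us put the step on the board: `CS[C@@H]1C[C@@H:2]2[CH:6]=[CH:8][C@H:7]1[N:9]=[N:3]2>>CS[C@@H]1C[CH:2]=[CH:6][CH:8]=[CH:7]1.[N:3]#[N:9]`.

Start with what sits around the reacting atoms. C7 carries N9 and is joined to the ring carbon that bears the methylthio group. C2 carries N3 and is joined to a methylene group. One link between C2 and C7 is the alkene C8-C6. The other link is the pair of nitrogens, joined by a double bond, so a two-nitrogen bridge spans the six-membered carbocycle.

The step drawn here, read from left to right, is a retro-Diels-Alder loss of dinitrogen from the bridged adduct of an azine and an alkene or allene.

Reading across to the right-hand side, we see two bonds break, C2-N3 and N9-C7. C2-C6 rises to a double bond, C7-C8 rises to a double bond, and C8-C6 drops to a single bond. The two nitrogens leave as dinitrogen, and a diene stays behind that still carries the methylthio group.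

What would one expect from these structures alone? The forecaster reasoned that both bonds would break in one cyclic flow of electrons. It argued that this cyclic transition state would keep the barrier down. The forecaster thought the alkene would let the bridge depart in a pericyclic fashion. The methylthio group should stand outside the reacting loop and should hardly touch the barrier. The forecaster expected three things to carry the step downhill: the triple bond of dinitrogen, the opened bicyclic framework and the new conjugation.

Now we need a convention for the energies. The setting, unless another is named: electronic energy, ωB97M-V/def2-TZVP//B3LYP-D3(BJ)/def2-SVP, the gas phase, with a barrier measured from the reactant at its lowest located minimum. This saddle point carries several barrier numbers, and we take them one kind of energy at a time.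

We begin with the bare climb, where the calculation arrives at a barrier of 9.5 kcal/mol in electronic energy above the reactant at its lowest located minimum at ωB97M-V/def2-TZVP//B3LYP-D3(BJ)/def2-SVP in the gas phase. The blind forecast of 22.0 kcal/mol for the barrier in electronic energy above the reactant at its lowest located minimum at ωB97M-V/def2-TZVP//B3LYP-D3(BJ)/def2-SVP in the gas phase proved 12.5 kcal/mol too high.

Zero-point energy comes next, and with it we reach a barrier of 7.9 kcal/mol in electronic energy with zero-point energy above the reactant at its lowest located minimum at ωB97M-V/def2-TZVP//B3LYP-D3(BJ)/def2-SVP in the gas phase. The enthalpy of activation is the heat content of the saddle point minus that of the reactant, with zero-point and thermal energy counted in at constant pressure. For enthalpy the saddle point shows a barrier of 8.0 kcal/mol in enthalpy above the reactant at its lowest located minimum at ωB97M-V/def2-TZVP//B3LYP-D3(BJ)/def2-SVP in the gas phase. Harmonic free energy brings us to a barrier of 8.1 kcal/mol in free energy (harmonic, 1 atm) above the reactant at its lowest located minimum at ωB97M-V/def2-TZVP//B3LYP-D3(BJ)/def2-SVP in the gas phase. Treating the low modes after Grimme, we arrive at a barrier of 7.9 kcal/mol in free energy (low modes after Grimme, 1 atm) above the reactant at its lowest located minimum at ωB97M-V/def2-TZVP//B3LYP-D3(BJ)/def2-SVP in the gas phase.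

Now the standard state. Harmonic modes on the molar scale give a barrier of 8.1 kcal/mol in free energy (harmonic, 1 M) above the reactant at its lowest located minimum at ωB97M-V/def2-TZVP//B3LYP-D3(BJ)/def2-SVP in the gas phase. Grimme's low modes on that same scale give a barrier of 7.9 kcal/mol in free energy (low modes after Grimme, 1 M) above the reactant at its lowest located minimum at ωB97M-V/def2-TZVP//B3LYP-D3(BJ)/def2-SVP in the gas phase.

Where does the step lead from this saddle point? The path ends with a reaction energy that comes to -41.8 kcal/mol in electronic energy between the minima at the two ends of the path at ωB97M-V/def2-TZVP//B3LYP-D3(BJ)/def2-SVP in the gas phase. The same two minima also give a reaction energy that comes to -40.6 kcal/mol in electronic energy between the minima at the two ends of the path at B3LYP-D3(BJ)/def2-SVP in the gas phase. The separated molecules give a reaction energy that comes to -39.5 kcal/mol in electronic energy between the separate, relaxed molecules of the two sides at ωB97M-V/def2-TZVP//B3LYP-D3(BJ)/def2-SVP in the gas phase. The blind forecast of -50.0 kcal/mol for the reaction energy in electronic energy between the separate, relaxed molecules of the two sides at ωB97M-V/def2-TZVP//B3LYP-D3(BJ)/def2-SVP in the gas phase proved 10.5 kcal/mol too low.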